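Which atoms carry the change when ethanol meets this aldehyde, and what sits around them? Start with the groups on the drawing: `C[CH2:7][OH:8].COC(C)(C)[CH:1]=[O:3]>>C[CH:7]=[O:8].COC(C)(C)[CH2:1][OH:3]`. As drawn, from left to right, this step is an uncatalysed transfer of two hydrogens from an alcohol to a carbonyl group. On the left, ethanol has its hydroxyl group on C7, where O8 carries H8, and C7 also bears H7, a second hydrogen and a methyl group. The aldehyde has its carbonyl group at C1 and O3; C1 carries one hydrogen, and its carbon neighbour bears a methoxy group and two methyl groups. H7 passes from C7 to C1: H7-C7 breaks and H7-C1 forms. H8 passes from O8 to O3: O8-H8 breaks and H8-O3 forms. C7-O8 rises to a double bond, and C1-O3 drops to a single bond. The products are acetaldehyde, with its carbonyl group at C7 and O8, and an alcohol whose C1 has two hydrogens and whose O3 is a hydroxyl oxygen. The level is B3LYP-D3(BJ)/def2-SVP throughout, and the kind of energy is electronic; no structure was relaxed in a solvent model: each such model acts on the gas-phase geometries as they are; a barrier is counted from the separated molecules. This step's barrier stands at 16.6 kcal/mol in the gas phase and at 18.9 kcal/mol in a conductor-like polarizable continuum model of acetonitrile; that makes a shift of +2.3 kcal/mol. In the class as counted, 249 steps, a median shift of +2.4 kcal/mol is found, and a span of +1.7 kcal/mol to +3.0 kcal/mol for eight of ten; this step is one of the counted; it lies within that span. As for a further step of this class, add 2.4 kcal/mol to its barrier in the gas phase to estimate the one in the conductor-like model of acetonitrile, plus or minus 0.7 kcal/mol, the span's greatest distance from the median; the margin is on the shift alone, not on how true the continuum model is. For the step at hand, 16.6 kcal/mol plus 2.4 kcal/mol gives 19.0 kcal/mol; the barrier computed in the conductor-like model of acetonitrile is 18.9 kcal/mol; the gap, 0.1 kcal/mol, lies inside the margin; with nothing added the gap would be 2.3 kcal/mol. This step's gas-phase barrier is better taken from ωB97M-V/def2-TZVP, which on the same geometries gives 25.7 kcal/mol.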